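`C[N+:9](C)([CH2:7][CH3:4])[CH-:2]c1ccco1`

A: Both reactions share one core. A positively charged nitrogen, N9, holds two methyl groups, an ethyl group and the carbon C2, and C2 bears the negative charge. The ethyl group is C7 on nitrogen with C4 at its end, and H4 is a hydrogen on C4. Here is the reaction, drawn for the furan case: `C[N+:9](C)([CH2:7][CH3:4])[CH-:2]c1ccco1>>[CH2:4]=[CH2:7].C[N:9](C)[CH2:2]c1ccco1`.

B: Walk me through the bonds.

A: H4-C2 forms. H4-C4 breaks and C7-N9 breaks, which makes one bond formed and two broken. C4-C7 rises to a double bond. Ethene leaves, and the amine that remains carries no formal charge.

B: And the one change?

A: It is the group on C2. One member has a 2-furyl group there, as drawn. The other has a 4-bromophenyl group: `[CH3:4][CH2:7][N+:9](C)(C)[CH-:2][c:8]1ccc(Br)cc1`. The group is bonded directly to C2, an atom that gains a bond in this step, the one to H4. The nitrogen and the ethyl group stay untouched by the change.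

B: That leaves two open questions. Does a new group on C2 shift the barrier at all? And what does it do to the bonds at the transition state?

A: Take the energy to begin with. The level is ωB97M-V/def2-TZVP//B3LYP-D3(BJ)/def2-SVP in the gas phase and the energies are given in electronic energy, unless something else is named; a barrier is counted from the reactant at its lowest located minimum. From the 2-furyl member to the 4-bromophenyl member the barrier in electronic energy above the reactant at its lowest located minimum at ωB97M-V/def2-TZVP//B3LYP-D3(BJ)/def2-SVP in the gas phase goes down by 1.8 kcal/mol, from 20.8 kcal/mol to 19.0 kcal/mol.

B: Now the transition states. The group stands on C2. Which distances does H4 show between its two carbons?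

A: Bond orders are Wiberg bond orders in the IAO basis, at B3LYP-D3(BJ)/def2-SVP. Start with the furan case, where H4-C4 at the transition state of the 2-furyl member, 1.21 Å, is shorter than H4-C2, 1.71 Å. Turning to the bromine-bearing ring, H4-C2 at the transition state of the 4-bromophenyl member, 1.68 Å, is longer than H4-C4, 1.22 Å.

B: How do the two bonds to H4 compare in progress?

A: At the transition state of the 2-furyl member, H4-C4 and H4-C2 are about equally far along. Likewise, H4-C4 and H4-C2 are about equally far along at the transition state of the 4-bromophenyl member.

B: Set the two members side by side, then, across all the reacting bonds.

A: The two members are about the same in the H4-C2 distance, the H4-C4 distance, the C7-N9 distance, the mean share of their change in bond order that the three forming and breaking bonds have made and the synchronicity, all at the transition state.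

B: What about C7-N9, the bond to the leaving nitrogen? Where does it stand against the two bonds to H4?

A: In the furan case, at the transition state of the 2-furyl member, C7-N9 is further along than H4-C2, and at the transition state of the 2-furyl member, H4-C4 is less advanced than C7-N9. For the other ring, at the transition state of the 4-bromophenyl member, H4-C2 is less advanced than C7-N9, and C7-N9 is further along than H4-C4 at the transition state of the 4-bromophenyl member.

B: Where does each step end, once ethene and the amine have parted?

A: On that end point, the reaction energy in electronic energy between the separate, relaxed molecules of the two sides at ωB97M-V/def2-TZVP//B3LYP-D3(BJ)/def2-SVP in the gas phase for the 4-bromophenyl member, -27.9 kcal/mol, is lower than that for the 2-furyl member, -24.9 kcal/mol.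

B: And the barriers at the level used for the geometries?

A: There, the barrier in electronic energy above the reactant at its lowest located minimum at B3LYP-D3(BJ)/def2-SVP in the gas phase for the 2-furyl member, 10.0 kcal/mol, and that for the 4-bromophenyl member, 9.2 kcal/mol, are about the same.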